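`Fc1c(F)c(F)c([C:9]#[N+:5][S-:2])c(F)c1F.CS[C:8]#[C:1]C>>CS[c:8]1[c:9](-c2c(F)c(F)c(F)c(F)c2F)[n:5][s:2][c:1]1C`

`Fc1c(F)c(F)c([C:9]#[N+:5][S-:2])c(F)c1F.C[C:1]#[C:8]Br>>C[c:1]1[s:2][n:5][c:9](-c2c(F)c(F)c(F)c(F)c2F)[c:8]1Br`

Read from left to right, both reactions drawn here are of one class: each is a 1,3-dipolar cycloaddition of a nitrile sulfide to an alkyne.

One swap separates the two: the methylthio member has a methylthio group on C8 of the alkyne, the bromo member a bromine atom on that carbon. Everything else is shared. The other alkyne carbon, C1, bears a methyl group in both. The partner is the same molecule in both: a nitrile sulfide with a pentafluorophenyl ring on C9, C9 triply bonded to N5, and N5 bonded to S2, drawn with a formal plus on N5 and a formal minus on S2. Its two ends are C9 and S2; the ends of the alkyne are C8 and C1. Bonds, for both members: C9-C8 forms and S2-C1 forms, and no bond breaks. C9-N5 and C8-C1, triple as drawn in the reactants, end up as ring bonds. Position of the swapped group, for later: right on C8, one end of the new C9-C8 bond. Each product is an isothiazole, a five-membered ring of one sulfur, one nitrogen and three carbons. Going round it: S2, N5, C9, C8, C1, and back to S2. The pentafluorophenyl ring stays on C9, the methyl group on C1, the swapped group on C8.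

No structure is optimised anew for either level: the geometries are those of B3LYP-D3(BJ)/def2-SVP; no lower barrier is named where the two lie within 1.0 kcal/mol; a barrier means, for both members, the height above the separated molecules; all barriers here are electronic energies in the gas phase. For the methylthio member the barrier at B3LYP-D3(BJ)/def2-SVP is 5.9 kcal/mol, for the bromo member it is 7.6 kcal/mol; between the two lies a gap of 1.7 kcal/mol, the methylthio member being the lower. At ωB97M-V/def2-TZVP, the methylthio member has a barrier of 9.1 kcal/mol and the bromo member one of 10.7 kcal/mol: the methylthio member has the lower barrier, by 1.6 kcal/mol. Between B3LYP-D3(BJ)/def2-SVP and ωB97M-V/def2-TZVP the two barriers move by +3.2 kcal/mol (the methylthio member) and +3.1 kcal/mol (the bromo member); the bromo member's barrier less the methylthio member's makes a gap of +1.7 kcal/mol before the change and of +1.6 kcal/mol after, a move of 0.1 kcal/mol. With 312 pairs of 247 reactions of this class counted, the same change of level moves a barrier by 3.8 kcal/mol in the median and a pair's gap by 0.3 kcal/mol, sizes without sign; eight of ten gaps move by 0.7 kcal/mol or less; counted over the 99 pairs whose gap is called at B3LYP-D3(BJ)/def2-SVP: the same order at ωB97M-V/def2-TZVP in 84, the other order in none, too close to call in 15; this pair is among those counted. Turning to a further pair of the class, carry the gap over from B3LYP-D3(BJ)/def2-SVP to ωB97M-V/def2-TZVP unchanged and allow 0.7 kcal/mol, which covers eight cases of ten; against a gap's 0.3 kcal/mol, a barrier's own median move is 3.8 kcal/mol: twice as much or more; none of these numbers says how accurate either level is. Worked on this pair: a move of 0.1 kcal/mol, within the allowance of 0.7 kcal/mol; the methylthio member has the lower barrier at B3LYP-D3(BJ)/def2-SVP and at ωB97M-V/def2-TZVP alike: the order holds.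

How often such an estimate holds was counted on some computed cases of the class; for further cases it may hold less often.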